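In `COC(=O)[C@H]1[C@H](C(F)(F)F)[C@@H:8]2[C:3](=O)[O:6][C@H:9]1[CH:7]=[CH:2]2>>O=[C:3]=[O:6].COC(=O)[C@H]1[C@H](C(F)(F)F)[CH:8]=[CH:2][CH:7]=[CH:9]1`, the bonds to be broken are C8-C3 and C9-O6, and no bond has to be made between atoms that start apart. The reactant is a lactone: C3 bears a carbonyl oxygen and is joined to C8 and to the ring oxygen O6, and O6 is joined in turn to C9. Through C3 and O6, C8 and C9 are linked a second way, besides the carbon ring that holds them both. In that carbon ring, C8 is bonded to C2, C9 is bonded to C7, and C2 and C7 share a double bond. C8 and C9 each carry one hydrogen. The two remaining ring carbons are bonded to each other: the one next to C8 bears a trifluoromethyl group, and the one next to C9 bears a methyl ester group. O6-C3 rises to a double bond, and C3 leaves with its two oxygens as carbon dioxide. In the ring, C2-C7 drops to a single bond, while C8-C2 and C7-C9 each rise to a double bond. The other product is a cyclohexadiene, a six-membered carbon ring with two double bonds. Each of C8, C2, C7 and C9 is now an alkene carbon bearing one hydrogen.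

For this reaction's class there is a card (the numbers of one class's reactions, counted together), made from 34 reactions that we computed ourselves; as drawn, each is a retro-Diels-Alder loss of carbon dioxide from the bicyclic adduct of a 2-pyrone and an alkene; without exception they start from the adduct of 2-pyrone and an (E)-1,2-disubstituted alkene. Electronic energies throughout, at ωB97M-V/def2-TZVP//B3LYP-D3(BJ)/def2-SVP in the gas phase; barriers are measured from the minimum at the reactant end of the path. Half of the card's barriers lie under 39.5 kcal/mol, half over it; the middle eight tenths reach from 38.1 kcal/mol to 40.4 kcal/mol. On its own members, one left out at a time, the card's estimate errs by 0.8 kcal/mol on the mean and stays within two kcal/mol for 94% of them. For this reaction the estimate, the median of the other members, is 39.4 kcal/mol. The barrier that the calculation finds for this reaction is 39.9 kcal/mol. This barrier lies inside the span in which eight of ten of the card's barriers lie. The estimate stands 0.5 kcal/mol too low, which is smaller than the 0.8 kcal/mol that the card errs by on the mean. At the saddle point, C8-C3: between 1.77 Å and 1.81 Å in eight of ten of the card's reactions, 1.78 Å by the card's estimate, 1.80 Å in the calculation; C9-O6: between 2.15 Å and 2.21 Å in eight of ten of the card's reactions, 2.18 Å by the card's estimate, 2.16 Å in the calculation.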